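`Clc1cccc([C:7]#[CH:3])c1.C1CO[BH:1]O1`

C7-B1 and C3-H1 have to be made and B1-H1 has to be broken in going across `Clc1cccc([C:7]#[CH:3])c1.C1CO[BH:1]O1>>Clc1cccc([C:7](=[CH2:3])[B:1]2OCCO2)c1`. Take the two partners one at a time. The alkyne `[CH:3]#[C:7]c1cccc(Cl)c1` has C3 at its open end, carrying its own hydrogen, and C7 on the inside, joined to the aryl ring. That ring has a chlorine on it, meta to the alkyne. The borane `[BH:1]1OCCO1` is a ring of five atoms: two carbons, two oxygens and the boron. In it B1 has two oxygen neighbours and one hydrogen, H1. The product `[CH2:3]=[C:7]([B:1]1OCCO1)c1cccc(Cl)c1` puts B1 on C7 and the former H1 on C3. C3 then has two hydrogens, its own and the former H1, and is a methylene end. C7 holds the aryl ring and the boron ring. C7-C3 is drawn triple on the left and double on the right. The aryl ring and the oxygen-carbon framework of the borane stand alike on both sides. The four atoms to watch are therefore C7, C3, B1 and H1.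

As drawn, from left to right, this step is a hydroboration of an alkyne by a free monomeric borane, boron and hydrogen adding to one side over four centres.

Energies and bond orders come next. Unless something else is named, barriers are counted from the complex of the two partners and given in electronic energy, in the gas phase, at B3LYP-D3(BJ)/def2-SVP. Also, the bond orders are of Wiberg's kind, in the IAO basis and the charges are IAO charges. On the path itself, along the path the bonds change in one stage.

Where do the four atoms stand near the start of the stretch, and what energy does the calculation give there? The point at 4% of the stretch of the path in which the bonds change has an electronic energy at B3LYP-D3(BJ)/def2-SVP in the gas phase of 22.0 kcal/mol above the complex of the two partners, with 2.38 Å for C7-B1 (bond order 0.13), 2.27 Å for C3-H1 (0.00), 1.20 Å for B1-H1 (0.92).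

How high is the top of the climb? The calculation gives a barrier of 38.4 kcal/mol in electronic energy above the complex of the two partners at B3LYP-D3(BJ)/def2-SVP in the gas phase. Beside it stands a barrier of 39.7 kcal/mol in electronic energy above the complex of the two partners at ωB97M-V/def2-TZVP//B3LYP-D3(BJ)/def2-SVP in the gas phase.

Where does the transition state lie? The three forming and breaking bonds have made 36% of their change in bond order at the transition state, on average: by that measure (under 40% early, over 60% late) it is early; where it lies on the way, in per cent of the stretch, is another measure. Looking at the two bonds being made, at the transition state, C7-B1 is further along than C3-H1.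

Where do C7, C3, B1 and H1 stand once the energy has reached the height of that barrier? The point at 51% of the stretch of the path in which the bonds change has an electronic energy at B3LYP-D3(BJ)/def2-SVP in the gas phase of 38.4 kcal/mol above the complex of the two partners, with 1.78 Å for C7-B1 (bond order 0.50), 1.64 Å for C3-H1 (0.20), 1.28 Å for B1-H1 (0.62).

The point at 51% of that stretch is not the path's end: its energy stands 82.1 kcal/mol above the minimum at the product end of the path. For the whole step the calculation has a reaction energy that comes to -43.7 kcal/mol in electronic energy between the minima at the two ends of the path at B3LYP-D3(BJ)/def2-SVP in the gas phase.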